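`C[C:8]#[N+:1][N-:7][C:5](c1ccc(C(F)(F)F)cc1)=[CH2:9]`

A methyl group sits on C8, and C5 carries a phenyl ring with a trifluoromethyl group in the para position; the step as drawn is `C[C:8]#[N+:1][N-:7][C:5](c1ccc(C(F)(F)F)cc1)=[CH2:9]>>C[C:8]1=[N:1][N:7]=[C:5](c2ccc(C(F)(F)F)cc2)[CH2:9]1`. As drawn, from left to right, this step is a 1,5-electrocyclisation of an N-vinyl nitrile imine. The reactant is an open chain of five heavy atoms, running C8, N1, N7, C5, C9, with the methyl group and the aryl ring as its two branches. C8 is joined to N1 by a triple bond, N1 bears the formal positive charge, and N7, next to it, bears the formal negative charge. N7 has two neighbours, N1 and C5, and carries no substituent of its own. The chain ends in a carbon-carbon double bond, C5-C9, whose terminal atom C9 is an unsubstituted methylene end with two hydrogens. The two atoms at the ends of the chain, C8 and C9, are the ones that meet: C8 has the methyl group beside it and no hydrogen, while C9 has hydrogens alone. C8-C9 forms, and it is the one bond that forms in the step; no bond breaks as drawn. C8-N1 drops to a double bond. N7-C5 rises to a double bond. C5-C9 drops to a single bond. N7-N1 is drawn as a single bond on both sides of the arrow. The methyl group and the aryl ring with its trifluoromethyl group stay on C8 and C5. What is new in the product is a neutral five-membered ring, closed by C8-C9, with two carbon-nitrogen double bonds and no formal charges; C9 is now a ring methylene between the carbons that bear the methyl group and the aryl ring. Barriers from the reactant at its lowest located minimum, in electronic energy, in the gas phase, on geometries optimised at B3LYP-D3(BJ)/def2-SVP. -3.0 kcal/mol: by so much this step's barrier moves from B3LYP-D3(BJ)/def2-SVP, 17.5 kcal/mol, to ωB97M-V/def2-TZVP, 14.5 kcal/mol. Eight of ten of the 100 steps of its class computed alike show a move between -4.6 kcal/mol and -2.9 kcal/mol, with a median of -3.4 kcal/mol: this step lies inside that span. What to allow for on a next step of this class computed alike: 1.2 kcal/mol around the barrier at B3LYP-D3(BJ)/def2-SVP with the class's median added, as in eight of ten or more of these steps. On this step itself 17.5 kcal/mol with the median added gives 14.1 kcal/mol, 0.4 kcal/mol from the 14.5 kcal/mol at ωB97M-V/def2-TZVP: within that allowance; taken as it is, the barrier at B3LYP-D3(BJ)/def2-SVP misses that at ωB97M-V/def2-TZVP by 3.0 kcal/mol; this step is one of the 100 steps counted.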